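`N[C@@H:9]([C:1]#[N:2])[CH2:4][CH3:5]`

Student: If I swap the methyl group on C9 for an amino group, how high is the barrier in each case, and what differs at the saddle point?

Tutor: Let us read the structures. The amino member is `N[C@@H:9]([C:1]#[N:2])[CH2:4][CH3:5]` and gives `N[CH:9]=[C:1]=[N:2][CH2:5][CH3:4]`; the methyl member is `C[C@@H:9]([C:1]#[N:2])[CH2:4][CH3:5]` and gives `C[CH:9]=[C:1]=[N:2][CH2:5][CH3:4]`. In both reactants C9 carries the cyano group made of C1 and N2, the ethyl group made of C4 and C5, one hydrogen, and the group that varies. Four bonds change as drawn. C4-C9 breaks and C5-N2 forms. C5-H5 breaks and C4-H5 forms. The reacting atoms make a ring of six atoms at the transition state. The varied group stands outside that ring, directly on C9, an atom that gives up a bond.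

From the structures alone, a forecaster reasoned that the amino lone pair could feed into the double bond emerging between C9 and C1. It thought that a methyl group would offer only weak help of that kind. The forecaster argued that the amino group would stabilise the transition state beyond what it does for the reactant. It also thought that the amino lone pair would interact somewhat with the cyano group in the reactant, but it judged that the gain at the transition state should outweigh this. It therefore expected the amino member to have the lower barrier.

Before any energy, a word on conventions: energies are given in electronic energy at ωB97X-D3/def2-TZVP in the gas phase, unless something else is named, and a barrier is counted from the reactant as the data set optimised it. The energies at ωB97X-D3/def2-TZVP are those of the data set of Grambow, Pattanaik and Green; the set checked for each saddle point that the motion of the imaginary mode fits the bonds that change and reports no path followed down from any of them; bond orders, charges and any energy named at B3LYP-D3(BJ)/def2-SVP are ours, on the data set's geometries. On the two barriers: the blind forecast that the amino member would have the lower barrier does not hold: the barrier in electronic energy at ωB97X-D3/def2-TZVP in the gas phase (above the reactant as the data set optimised it) for the methyl member, 105.1 kcal/mol, and that for the amino member, 106.0 kcal/mol, are about the same. Set side by side, the barrier in electronic energy at ωB97X-D3/def2-TZVP in the gas phase (above the reactant as the data set optimised it) of the amino member and that of the methyl member lie 0.9 kcal/mol apart, which counts as about the same.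

Now the two transition states. A note on the quantities used: bond orders are Wiberg bond orders in the IAO basis and charges are IAO charges, at B3LYP-D3(BJ)/def2-SVP on the data set's geometries. On position, the transition state is central in both members. The varied group stands on C9. The bond to ask about next is C4-C9, set against the new bond to nitrogen. In the calculation, at the transition state of the amino member, C5-N2 is less advanced than C4-C9, and C4-C9 is further along than C5-N2 at the transition state of the methyl member. Next the hydrogen H5 and its two bonds. For the amino member, C5-H5 is further along than C5-N2 at the transition state of the amino member, and C4-H5 is further along than C5-N2 at the transition state of the amino member. For the methyl member, C5-H5 is further along than C5-N2 at the transition state of the methyl member, and at the transition state of the methyl member, C5-N2 is less advanced than C4-H5. Across the other reacting atoms, the two members are about the same in the mean share of their change in bond order that the four forming and breaking bonds have made, the charge on H5, the charge on C5, the charge on N2, the charge on C4 and the synchronicity, all at the transition state. C9 itself is the atom that bears the varied group, and the calculation gives a difference there: the charge on C9 at the transition state of the methyl member, -0.29 e, is more negative than that at the transition state of the amino member, -0.18 e. As for the two product sides, the reaction energy in electronic energy at ωB97X-D3/def2-TZVP in the gas phase (between the two sides as the data set optimised them) for the methyl member, 29.0 kcal/mol, is lower than that for the amino member, 31.8 kcal/mol.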